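`CN(C)C(=O)c1cc[c:6]([N:9]=[N+:5]=[N-:3])[n:4]c1`

The azide group sits on C6, and C6 stands directly next to the ring nitrogen N4 of a pyridine ring. The dimethylamide group sits on another ring carbon, with one ring carbon between it and N4, and it is bonded to none of the reacting atoms. Along the azide chain, N9 is bonded to C6, N5 carries the formal positive charge, and the terminal N3 carries the formal negative charge. The step as drawn is `CN(C)C(=O)c1cc[c:6]([N:9]=[N+:5]=[N-:3])[n:4]c1>>CN(C)C(=O)c1cc[c:6]2[n:9][n:5][n:3][n:4]2c1`. The step drawn here, read from left to right, is an azide-tetrazole ring closure. The new bond N4-N3 forms between the ring nitrogen and the end of the chain, and C6-N9 gains double-bond character. The product carries a five-membered ring fused to the six-membered one.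

The saddle point and the minima on both sides were optimised at B3LYP-D3(BJ)/def2-SVP, and every other level discussed here is a single point on those structures. How high is the barrier for this step at each level? On which side of zero does the reaction energy come out? And how far does each barrier stand from the one at the geometry's own level?

What follows is electronic energy at B3LYP-D3(BJ)/def2-SVP in the gas phase wherever nothing else is named, with each barrier counted from the reactant at its lowest located minimum. On this footing the reactant faces a barrier of 20.7 kcal/mol in electronic energy above the reactant at its lowest located minimum at B3LYP-D3(BJ)/def2-SVP in the gas phase. Taking the single points one functional after another, the calculation has a barrier of 18.6 kcal/mol in electronic energy above the reactant at its lowest located minimum at B3LYP/6-31G(d)//B3LYP-D3(BJ)/def2-SVP in the gas phase. Beside it stands a barrier of 20.7 kcal/mol in electronic energy above the reactant at its lowest located minimum at B3LYP-D3(BJ)/def2-TZVP//B3LYP-D3(BJ)/def2-SVP in the gas phase. The next functional brings a barrier of 21.4 kcal/mol in electronic energy above the reactant at its lowest located minimum at M06-2X/6-31G(d)//B3LYP-D3(BJ)/def2-SVP in the gas phase. Its companion entry is a barrier of 23.8 kcal/mol in electronic energy above the reactant at its lowest located minimum at M06-2X/def2-TZVP//B3LYP-D3(BJ)/def2-SVP in the gas phase. The series closes with a barrier of 20.2 kcal/mol in electronic energy above the reactant at its lowest located minimum at PBE0-D3(BJ)/def2-TZVP//B3LYP-D3(BJ)/def2-SVP in the gas phase.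

Now the two sides of the step, reactant and product. The geometry's own level yields a reaction energy of 2.0 kcal/mol in electronic energy between the separate, relaxed molecules of the two sides at B3LYP-D3(BJ)/def2-SVP in the gas phase. The first single point comes to a reaction energy of -0.6 kcal/mol in electronic energy between the separate, relaxed molecules of the two sides at B3LYP/6-31G(d)//B3LYP-D3(BJ)/def2-SVP in the gas phase. Next stands a reaction energy of 2.1 kcal/mol in electronic energy between the separate, relaxed molecules of the two sides at B3LYP-D3(BJ)/def2-TZVP//B3LYP-D3(BJ)/def2-SVP in the gas phase. The calculation continues with a reaction energy of -4.1 kcal/mol in electronic energy between the separate, relaxed molecules of the two sides at M06-2X/6-31G(d)//B3LYP-D3(BJ)/def2-SVP in the gas phase. Then comes a reaction energy of -1.2 kcal/mol in electronic energy between the separate, relaxed molecules of the two sides at M06-2X/def2-TZVP//B3LYP-D3(BJ)/def2-SVP in the gas phase. The final entry is a reaction energy of -3.5 kcal/mol in electronic energy between the separate, relaxed molecules of the two sides at PBE0-D3(BJ)/def2-TZVP//B3LYP-D3(BJ)/def2-SVP in the gas phase.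

That leaves the barriers, taken level by level in the same order. For the first single point, set against B3LYP-D3(BJ)/def2-SVP, B3LYP/6-31G(d)//B3LYP-D3(BJ)/def2-SVP lowers the barrier, counted from the reactant at its lowest located minimum, by 2.2 kcal/mol, both in electronic energy in the gas phase. For the second, set against B3LYP-D3(BJ)/def2-SVP, B3LYP-D3(BJ)/def2-TZVP//B3LYP-D3(BJ)/def2-SVP moves the barrier, counted from the reactant at its lowest located minimum, by 0.1 kcal/mol, which counts as about the same, both in electronic energy in the gas phase. Turning to the third, set against B3LYP-D3(BJ)/def2-SVP, M06-2X/6-31G(d)//B3LYP-D3(BJ)/def2-SVP moves the barrier, counted from the reactant at its lowest located minimum, by 0.6 kcal/mol, which counts as about the same, both in electronic energy in the gas phase. At the fourth, set against B3LYP-D3(BJ)/def2-SVP, M06-2X/def2-TZVP//B3LYP-D3(BJ)/def2-SVP raises the barrier, counted from the reactant at its lowest located minimum, by 3.1 kcal/mol, both in electronic energy in the gas phase. Finally, set against B3LYP-D3(BJ)/def2-SVP, PBE0-D3(BJ)/def2-TZVP//B3LYP-D3(BJ)/def2-SVP moves the barrier, counted from the reactant at its lowest located minimum, by 0.6 kcal/mol, which counts as about the same, both in electronic energy in the gas phase.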